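`CCC[C:4]1=[C:2](C(F)(F)F)[C@H:3]2CC[C@@H:1]1[C:7]2=[O:9]`

The one change between these two ketones is the group on C4: `CCC[C:4]1=[C:2](C(F)(F)F)[C@H:3]2CC[C@@H:1]1[C:7]2=[O:9]` carries a propyl chain there, and `COC(=O)[C:4]1=[C:2](C(F)(F)F)[C@@H:3]2CC[C@H:1]1[C:7]2=[O:9]` carries a methoxycarbonyl group. The rest of the skeleton is drawn alike. Three bridges join C1 and C3: C7 with its oxygen, a two-carbon chain, and the pair C4 and C2, which share a double bond. C2 holds the trifluoromethyl group.

For the propyl member the reaction as drawn is `CCC[C:4]1=[C:2](C(F)(F)F)[C@H:3]2CC[C@@H:1]1[C:7]2=[O:9]>>CCC[C:4]1=[CH:1]CC[CH:3]=[C:2]1C(F)(F)F.[C-:7]#[O+:9]`, and the methoxycarbonyl member runs the same way. C7 leaves with its oxygen as carbon monoxide, and C1-C7 and C3-C7 both break in this one step. C7-O9 rises to a triple bond, and in the ring that stays behind, C4-C1 and C3-C2 rise to double bonds and C2-C4 drops to a single bond. That ring is six-membered and holds two double bonds.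

The varied group sits on an atom that loses no bond of its own. C4 stands right beside C1, which gives up C7, while C2 lies between C4 and C3. What does the swap do to the barrier? Does it touch C1-C7 and C3-C7 alike, or each in its own way?

Unless something else is named, an energy here is an electronic energy at ωB97M-V/def2-TZVP on geometries from B3LYP-D3(BJ)/def2-SVP in the gas phase and a barrier is counted from the reactant at its lowest located minimum. Between the two ketones, from the propyl member to the methoxycarbonyl member the barrier in electronic energy above the reactant at its lowest located minimum at ωB97M-V/def2-TZVP//B3LYP-D3(BJ)/def2-SVP in the gas phase goes down by 3.7 kcal/mol, from 38.6 kcal/mol to 34.9 kcal/mol. The geometry calculation has its own pair of barriers: the barrier in electronic energy above the reactant at its lowest located minimum at B3LYP-D3(BJ)/def2-SVP in the gas phase for the methoxycarbonyl member, 32.2 kcal/mol, is lower than that for the propyl member, 35.7 kcal/mol.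

Now the transition states, one bond at a time. The group stands beside C1. At that end of the bridge, C1-C7 at the transition state of the methoxycarbonyl member, 2.04 Å, is shorter than that bond at the transition state of the propyl member, 2.14 Å. Then comes the bond at the far end of the bridge, where C3-C7 at the transition state of the methoxycarbonyl member, 2.17 Å, is longer than that bond at the transition state of the propyl member, 2.07 Å. Within each structure, the two distances compare like this: C1-C7 at the transition state of the propyl member, 2.14 Å, is longer than C3-C7, 2.07 Å, and C1-C7 at the transition state of the methoxycarbonyl member, 2.04 Å, is shorter than C3-C7, 2.17 Å.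

Distance is one measure of a breaking bond, and bond order is another. The bond orders are of Wiberg's kind, in the IAO basis, at B3LYP-D3(BJ)/def2-SVP. For the bond at C3, the share of its change in bond order that C3-C7 has made at the transition state of the propyl member, 55%, is smaller than that at the transition state of the methoxycarbonyl member, 62%. For the bond at C1, C1-C7 stands at 59% of its change in bond order at the transition state of the propyl member, and C1-C7 stands at 54% of its change in bond order at the transition state of the methoxycarbonyl member. Looking inside the propyl structure, at the transition state of the propyl member, C1-C7 and C3-C7 are about equally far along. Along the whole path, the transition state is central in both members.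

That leaves the end of the step, with the diene and carbon monoxide apart. Here the reaction energy in electronic energy between the separate, relaxed molecules of the two sides at ωB97M-V/def2-TZVP//B3LYP-D3(BJ)/def2-SVP in the gas phase for the propyl member, 8.9 kcal/mol, is higher than that for the methoxycarbonyl member, 5.6 kcal/mol.

Does the barrier go along with the C1-C7 distance at the transition state?

In this pair the lower barrier in electronic energy above the reactant at its lowest located minimum at ωB97M-V/def2-TZVP//B3LYP-D3(BJ)/def2-SVP in the gas phase goes with the shorter C1-C7 distance at the transition state.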